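Which bonds change when acetamidine meets a two-carbon alkene bearing an amino group and a hydroxyl group, and where does the barrier of this step stand among the steps of its class at two levels of theory? In the drawing of `[H]/N=[C:6](/C)[NH2:7].N/[CH:3]=[CH:4]\O>>[H]/N=[C:6](/C)[C@H:3](N)[C@H:4](O)[NH2:7]`, C6 of acetamidine carries a methyl group, an imine nitrogen with one hydrogen and the amino nitrogen N7, while the alkene has an amino group on C3 and a hydroxyl group on C4. The class of this step gathers steps that start from two molecules, drawn from a public data set and recomputed alike, in each of which, as here, a carbon-carbon bond forms, a carbon-nitrogen bond forms, a carbon-nitrogen bond breaks and a carbon-carbon double bond becomes a single bond. For the class it counts which bonds change and which of them share an atom, nothing else in the molecules; no member has more than 10 non-hydrogen atoms. Each of C3 and C4 carries one hydrogen in the alkene. C6-C3 is the new carbon-carbon bond, between the central carbon of acetamidine and the alkene carbon with the amino group. N7-C4 is the new carbon-nitrogen bond, between the amino nitrogen of acetamidine and the alkene carbon with the hydroxyl group. C6-N7 breaks, and C4-C3 drops to a single bond. At the saddle point, C6, C3, C4 and N7 are the four atoms of a ring. The product is one open chain: C6 bears C3 in the place of N7, C3 is a stereocentre with its amino group and hydrogen, and C4 is a stereocentre with its hydroxyl group, hydrogen and N7. Counted from the separated molecules: electronic energies, gas phase, geometries from B3LYP-D3(BJ)/def2-SVP throughout. This step's barrier is 50.8 kcal/mol at M06-2X/def2-TZVP and 48.7 kcal/mol at ωB97M-V/def2-TZVP: it moves by -2.1 kcal/mol. The 217 steps of its class computed alike show -0.9 kcal/mol in the median for that change, eight of ten between -2.0 kcal/mol and +0.2 kcal/mol: this step lies under the lower end of that span. Here the allowance outweighs the class's median move, -0.9 kcal/mol; the barrier at ωB97M-V/def2-TZVP of a next step computed alike is estimated by its barrier at M06-2X/def2-TZVP with the class's median added, give or take 1.1 kcal/mol: it held in eight of ten or more of these steps. If nothing is added, this step's barrier at M06-2X/def2-TZVP is 2.1 kcal/mol off the one at ωB97M-V/def2-TZVP; the sum with the median, 49.9 kcal/mol, is 1.2 kcal/mol off, outside the allowance. This step belongs to the 217 steps counted.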